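The starting structure `C=C(C)[N+:9](C)([O-:1])[CH3:8]` is built around a tetracoordinate nitrogen, N9, drawn with a positive formal charge. Four groups sit on N9: the oxide oxygen O1, drawn with a negative formal charge; the methyl carbon C8; another methyl group, which carries no label; and the substituted carbon of an isopropenyl group, which also bears a methyl group and a terminal methylene end. O1 is bonded to N9 alone, and C8 is bonded to N9 and to its three hydrogen atoms. In the product `C=C(C)[N:9](C)[O:1][CH3:8]` the nitrogen is tricoordinate and the formal charges are gone. N9 keeps the isopropenyl group, the unlabelled methyl group and O1, while C8 now sits on O1 as part of a methoxy group. Reading one drawing against the other, C8-N9 breaks and C8-O1 forms. The bond between N9 and O1 is drawn single on both sides, and the carbon-carbon double bond of the isopropenyl group is drawn unchanged. The methyl group therefore moves from one atom to its direct neighbour, and C8, N9 and O1 are the three atoms to watch.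

Several questions are open. How long are the two changing bonds at the start and at the end of the stretch in which they change? Where on that stretch does the transition state lie? How high is the barrier, and does the path pass through one stage or through several?

Two conventions come in front of the numbers: charges are IAO charges and bond orders are Wiberg bond orders in the IAO basis, and the level is B3LYP-D3(BJ)/def2-SVP in the gas phase and the energies are given in electronic energy, unless something else is named; a barrier is counted from the minimum at the reactant end of the path.

At the reactant end the thing to look at is the position of C8 relative to N9 and to O1. In the calculation, 2% into the stretch of the path in which the bonds change, the electronic energy at B3LYP-D3(BJ)/def2-SVP in the gas phase stands at 39.3 kcal/mol above the minimum at the reactant end of the path; C8-O1 is 2.01 Å long (bond order 0.07), C8-N9 is 1.66 Å long (0.84). The next thing to locate is the top of the profile. On this path, the transition state comes at 35% of the stretch of the path in which the bonds change, and judged by how far the bond changes have come, the transition state is central. The geometry of the three atoms at that place is what defines the saddle point: 35% into the stretch of the path in which the bonds change, the electronic energy at B3LYP-D3(BJ)/def2-SVP in the gas phase stands at 51.9 kcal/mol above the minimum at the reactant end of the path; C8-O1 is 1.88 Å long (bond order 0.39), C8-N9 is 1.79 Å long (0.51). As for the progress of each bond taken by itself, C8-N9 is half changed at 38% of the stretch of the path in which the bonds change, and C8-O1 is half changed at 44% of that stretch. On the shape of the profile, the path has a single stage.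

The height of the saddle point follows. The path's own level yields a barrier in electronic energy above the minimum at the reactant end of the path at B3LYP-D3(BJ)/def2-SVP in the gas phase that comes to 51.9 kcal/mol. A single-point energy on the same geometries yields a barrier in electronic energy above the minimum at the reactant end of the path at ωB97M-V/def2-TZVP//B3LYP-D3(BJ)/def2-SVP in the gas phase that comes to 54.9 kcal/mol.

What remains is the product end, where the same two distances from C8 are again the quantities to read: 95% into the stretch of the path in which the bonds change, the electronic energy at B3LYP-D3(BJ)/def2-SVP in the gas phase stands at 16.1 kcal/mol above the minimum at the reactant end of the path; C8-O1 is 1.62 Å long (bond order 0.90), C8-N9 is 1.99 Å long (0.05).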